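Groups come first. I write the reaction down as drawn: `C/[CH:2]=[N+:5](/C)[O-:4].C[C:8](C)=[CH:3]CC#N>>C[C@@H:2]1[N:5](C)[O:4][C@H:3](CC#N)[C:8]1(C)C`. On the left, C2 carries a methyl group and one hydrogen, and it is double-bonded to N5. N5 carries another methyl group and O4, and the formal charges sit on this pair: plus on N5, minus on O4. In the other molecule, C8 carries two methyl groups. C3, its partner in the double bond, carries one hydrogen and the cyanomethyl group. So C8 has no hydrogen and C3 has one.

On the right I count a ring of five atoms: C2, N5, O4, C3 and C8. Two bonds form: C2-C8 is one new bond and O4-C3 is the other. C2-N5 drops to a single bond, and C8-C3 drops to a single bond.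

The step drawn here, read from left to right, is a 1,3-dipolar cycloaddition of a nitrone to an alkene.

Now I fix the geometry. The saddle point and the minima on both sides were optimised at B3LYP-D3(BJ)/def2-SVP. At that saddle point the reacting atoms form a ring of five atoms, and the shape is exo. Every other level I use is a single point on those geometries. How high is the barrier at each level? How far does the number move from one level to the next?

I settle the convention now: unless something else is named, barriers are counted from the separated molecules and given in electronic energy, in the gas phase, at B3LYP-D3(BJ)/def2-SVP.

I start with the shifts. I keep the functional and change the basis set. From B3LYP-D3(BJ)/def2-SVP to B3LYP-D3(BJ)/6-31G(d)//B3LYP-D3(BJ)/def2-SVP the barrier, counted from the separated molecules, moves by 0.1 kcal/mol: the two values count as about the same; both barriers are in electronic energy in the gas phase. Next I change functional and basis set at once. From B3LYP-D3(BJ)/def2-SVP to PBE0-D3(BJ)/def2-TZVP//B3LYP-D3(BJ)/def2-SVP the barrier, counted from the separated molecules, rises by 4.8 kcal/mol; both barriers are in electronic energy in the gas phase.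

The barriers themselves come next. With the saddle point and the minima on both sides kept as optimised at B3LYP-D3(BJ)/def2-SVP, the barrier in electronic energy above the separated molecules in the gas phase comes to 12.1 kcal/mol at B3LYP-D3(BJ)/def2-SVP, 12.2 kcal/mol at B3LYP-D3(BJ)/6-31G(d) and 16.9 kcal/mol at PBE0-D3(BJ)/def2-TZVP.

Now the reaction energies, the last thing I want from this step. I begin with a reaction energy of -28.9 kcal/mol at B3LYP-D3(BJ)/def2-SVP in the gas phase, in electronic energy, between the separate, relaxed molecules of the two sides. Next comes a reaction energy of -30.0 kcal/mol at B3LYP-D3(BJ)/6-31G(d)//B3LYP-D3(BJ)/def2-SVP in the gas phase, in electronic energy, between the separate, relaxed molecules of the two sides. I close with a reaction energy of -29.3 kcal/mol at PBE0-D3(BJ)/def2-TZVP//B3LYP-D3(BJ)/def2-SVP in the gas phase, in electronic energy, between the separate, relaxed molecules of the two sides.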